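In `[BH3-:4][NH3+:8].C/[N:6]=[CH:9]/c1cccc(Cl)c1>>[BH2:4][NH2:8].C[NH:6][CH2:9]c1cccc(Cl)c1`, the boron atom B4 of the amine borane carries three hydrogens, H4 among them, and the nitrogen atom N8 carries three, H8 among them. B4 and N8 are bonded to each other and bear formal charges: minus on boron, plus on nitrogen. In the imine, N6 bears a methyl group, and C9 bears one hydrogen and a phenyl ring with chlorine at a meta position. C9 and N6 are joined by a double bond.

The step drawn here, read from left to right, is a transfer of two hydrogens from an amine borane to an imine.

Which hydrogens leave, and from which atoms? H8 leaves nitrogen N8, and H8-N8 breaks. H4 leaves boron B4, and B4-H4 breaks. These are the two bonds that break, one at each end of the B4-N8 link, which is drawn as a single bond on both sides.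

Where does each hydrogen go? H8 passes to the imine nitrogen, and H8-N6 forms. H4 passes to the imine carbon, and H4-C9 forms. The hydrogen from nitrogen thus ends on nitrogen, and the hydrogen from boron ends on carbon, in the same step.

What becomes of the double bond of the imine? C9-N6 drops to a single bond.

Which parts of the two molecules carry no drawn change? The methyl group on N6, the chlorine, the phenyl ring and its link to C9 stay as drawn, as do the two remaining hydrogens on B4 and the two on N8.

What stands on the right? There are two neutral molecules. One is a secondary amine in which N6 now bears the former H8 and C9 now bears the former H4 as its second hydrogen. The other is a small molecule in which B4 and N8 each bear two hydrogens and the formal charges are gone.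

Counted from the separated molecules; in this class two molecules meet at the saddle point; all at B3LYP-D3(BJ)/def2-SVP, geometries and harmonic frequencies too, as ideal gases at 298.15 K and 1 atm each.

The Gibbs free energy of activation is the electronic barrier plus the changes in zero-point energy and thermal enthalpy, plus the entropy term, which is minus the temperature times the change in entropy.

The barrier goes from 6.8 kcal/mol in electronic energy to 16.0 kcal/mol in free energy: by +9.2 kcal/mol.

The entropy term alone comes to +11.8 kcal/mol: at the saddle point two molecules move as one unit, and free motion has turned into vibration.

51 reactions of the class are counted: their median correction is +10.0 kcal/mol, and four of five run from +9.1 kcal/mol to +11.7 kcal/mol; here it lies inside that range.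

Adding 10.0 kcal/mol to the electronic barrier of each of these reactions gave the one in free energy to within 1.7 kcal/mol in at least four cases in five: the margin to keep.

For this reaction the sum is 16.8 kcal/mol, the computed barrier 16.0 kcal/mol: a gap of 0.8 kcal/mol, inside the margin. B3LYP-D3(BJ)/def2-SVP puts this step's electronic barrier too low: on the same geometries ωB97M-V/def2-TZVP gives 13.8 kcal/mol.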